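Take `[H]/N=[CH:8]\[O:9][CH2:3][CH2:7]O>>[O:9]=[CH2:3].[H]/N=[CH:8]/[CH2:7]O` and ask which bonds among C3, C7, C8 and O9 have to be made and broken. The bonds that change in this step: a carbon-carbon bond forms, a carbon-carbon bond breaks, a carbon-oxygen bond breaks and a carbon-oxygen single bond becomes a double bond; the members of its class, steps that start from one molecule, drawn from two public data sets and recomputed here, share this pattern. Membership goes by the changing bonds and by which of them share an atom, not by what else the molecule bears; the largest member has 10 non-hydrogen atoms.

What are you looking at? The starting molecule is a single open chain. At one end stands C8, which bears one hydrogen, a double bond to a nitrogen that carries its own hydrogen, and a single bond to O9. O9 links C8 to C3. C3 is a methylene carbon joined to C7, a second methylene carbon, and C7 bears a hydroxyl group. Where does the new bond go? C7-C8 forms between the two carbons that O9 and C3 separate in the chain. C3-C7 breaks, C8-O9 breaks, and C3-O9 rises to a double bond. How many molecules come out? Two. One is formaldehyde: C3 with its two hydrogens and a double bond to O9. The other is an imine: C8 now bears C7 where it bore O9, and C7 now bears C8 where it bore C3. And the reacting atoms at the saddle point? C3, C7, C8 and O9 form a ring of four atoms there.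

In this class one molecule passes through the saddle point; level, geometries and harmonic frequencies: B3LYP-D3(BJ)/def2-SVP, gas phase; both barriers count from the minimum at the reactant end of the path. The energy that vibrations keep at absolute zero, the zero-point energy, differs between starting point and saddle point: that difference is added to the electronic barrier. In electronic energy the barrier is 98.5 kcal/mol, with zero-point energy 94.0 kcal/mol: this step's correction comes to -4.5 kcal/mol. Four in five of 101 counted steps of the class show a correction from -4.4 kcal/mol to -2.2 kcal/mol, median -3.2 kcal/mol; this step's correction lies under that range. The rule to carry over: electronic barrier less 3.2 kcal/mol gives the barrier with zero-point energy, within 1.2 kcal/mol for at least four in five counted steps. On this step the rule predicts 95.3 kcal/mol, the calculation finds 94.0 kcal/mol, 1.3 kcal/mol away, outside the margin.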